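Here is the step on the board: `CC[C:9](=O)[O:5]/[C:4](C)=[N:7]/C(F)F>>CC[C:9](=O)[N:7](C(F)F)[C:4](C)=[O:5]`. Let us read the left side atom by atom. C9 carries an ethyl group and a carbonyl oxygen, and it is bonded to O5. O5 links C9 to C4. C4 carries a methyl group and is doubly bonded to N7. N7 carries the difluoromethyl group. So C4 and O5 stand between N7 and C9 in the chain as we have drawn it. On the right side, N7 has three carbon neighbours: C4, C9 and the carbon of the difluoromethyl group. The ethyl group stays on C9 and the methyl group stays on C4.

Comparing the two sides, we see that N7-C9 forms and O5-C9 breaks. C4-N7 drops to a single bond, and C4-O5 rises to a double bond. The step drawn here, read from left to right, is a Mumm rearrangement.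

The forecaster reasoned that the lone pair of N7 would attack C9. It expected N7-C9 to change before O5-C9. The forecaster pictured a path in two stages: addition-like, then elimination-like. It reasoned that the difluoromethyl group on N7 would lower the nucleophilicity of that nitrogen and raise the barrier. The forecaster thought that the cyclic arrangement of N7, C4, O5 and C9 would be the main cost. The forecaster argued that the overall energy release would pull the transition state toward the reactant side. It judged that the cost of the cyclic arrangement would keep it central.

Now we walk along the path. Unless something else is named, an energy here is an electronic energy at B3LYP-D3(BJ)/def2-SVP in the gas phase and a barrier is counted from the minimum at the reactant end of the path. By bond order is meant the Wiberg bond order in the IAO basis.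

We put our finger on N7, O5 and C9: at 2% of the stretch of the path in which the bonds change, the electronic energy at B3LYP-D3(BJ)/def2-SVP in the gas phase is 5.3 kcal/mol above the minimum at the reactant end of the path, with N7-C9 at 2.31 Å (bond order 0.06), O5-C9 at 1.46 Å (0.81).

Do N7-C9 and O5-C9 change together or one after the other? N7-C9 has made half of its change by 32% of the stretch of the path in which the bonds change. O5-C9 has made half of its change by 26% of that stretch. The blind forecast that N7-C9 would change before O5-C9 along the path is one that the numbers lean against: they put O5-C9 ahead, though not by enough on every measure for a firm call.

Now the shape of the path. The forecast that the path would run in two stages does not hold: along the path the bonds change in one stage.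

Where does the transition state lie? 27% of the stretch of the path in which the bonds change lies before the transition state. We return to N7, O5 and C9: at 27% of the stretch of the path in which the bonds change, the electronic energy at B3LYP-D3(BJ)/def2-SVP in the gas phase is 16.1 kcal/mol above the minimum at the reactant end of the path, with N7-C9 at 1.92 Å (bond order 0.40), O5-C9 at 1.82 Å (0.43). The blind forecast that the transition state would be central holds: early or late is judged here by the bond orders: on average the two forming and breaking bonds have come 45% of their way at the transition state (early under 40%, late over 60%), which makes it central; the place on the way, in per cent of the stretch, is a second measure.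

How high is the barrier? The calculation gives an 18.4 kcal/mol barrier at ωB97M-V/def2-TZVP//B3LYP-D3(BJ)/def2-SVP in the gas phase, in electronic energy, above the minimum at the reactant end of the path. Beside it stands a 16.1 kcal/mol barrier at B3LYP-D3(BJ)/def2-SVP in the gas phase, in electronic energy, above the minimum at the reactant end of the path. The blind forecast of 30.0 kcal/mol for the barrier in electronic energy above the minimum at the reactant end of the path at B3LYP-D3(BJ)/def2-SVP in the gas phase came out 13.9 kcal/mol too high.

Finally, from the point at 27% of the stretch of the path in which the bonds change, the energy has 31.8 kcal/mol yet to fall to the minimum at the product end of the path. The step has a reaction energy of -15.7 kcal/mol at B3LYP-D3(BJ)/def2-SVP in the gas phase, in electronic energy, between the minima at the two ends of the path.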